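Start with the groups on the reacting atoms in `C/[CH:8]=[N+:3](/C)[O-:9].C/[CH:7]=[CH:2]/C(F)(F)F>>C[C@@H:8]1[N:3](C)[O:9][C@H:7](C)[C@H:2]1C(F)(F)F`. C8 bears a methyl group and one hydrogen, and it is double-bonded to N3. N3 carries a second methyl group, the positive charge and the oxygen O9, which has the negative charge. On the other partner, C7 bears a methyl group and C2 bears the trifluoromethyl group, with a double bond between them. Two bonds form, C8-C2 and O9-C7. C8-N3 drops to a single bond, and C2-C7 drops to a single bond. The product is a ring of five atoms holding C8, N3, O9, C7 and C2, with a methyl group on each of C8, N3 and C7 and the trifluoromethyl group on C2.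

The step drawn here, read from left to right, is a 1,3-dipolar cycloaddition of a nitrone to an alkene.

From these structures, what might the climb and the energy release look like? The forecaster reasoned that the trifluoromethyl group would pull electron density away and lower the empty orbital of the alkene. That should suit the nitrone as the electron-rich partner and keep the barrier down. The forecaster thought that each new bond would involve a substituted carbon and should add somewhat to the barrier. For the reaction energy, the forecaster reasoned that two pi bonds becoming two sigma bonds in a five-membered ring would be strongly downhill. It reasoned that the lost delocalisation of the nitrone and the substituents on neighbouring ring carbons should trim that gain.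

Now for the calculation. The level is ωB97M-V/def2-TZVP//B3LYP-D3(BJ)/def2-SVP in the gas phase, the energies are given in electronic energy and a barrier is counted from the separated molecules, unless something else is named. The exo saddle point, with its reacting atoms in a ring of five, stands at a 10.9 kcal/mol barrier in electronic energy above the separated molecules at ωB97M-V/def2-TZVP//B3LYP-D3(BJ)/def2-SVP in the gas phase. Endo and exo go by the alkene's methyl group here, and not by its trifluoromethyl group. The blind forecast of 14.0 kcal/mol for the barrier in electronic energy above the separated molecules at ωB97M-V/def2-TZVP//B3LYP-D3(BJ)/def2-SVP in the gas phase proved 3.1 kcal/mol too high.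

The same geometries can be scored with other methods. The barrier in electronic energy above the separated molecules in the gas phase, always with the saddle point and the minima on both sides as optimised at B3LYP-D3(BJ)/def2-SVP, comes to 4.8 kcal/mol at B3LYP-D3(BJ)/def2-SVP, 14.1 kcal/mol at B3LYP/6-31G(d), 4.9 kcal/mol at B3LYP-D3(BJ)/6-31G(d), 3.9 kcal/mol at PBE0-D3(BJ)/def2-SVP and 10.9 kcal/mol at ωB97M-V/def2-TZVP. Set against the method that produced the geometries, from B3LYP-D3(BJ)/def2-SVP to B3LYP/6-31G(d)//B3LYP-D3(BJ)/def2-SVP the barrier, counted from the separated molecules, rises by 9.3 kcal/mol; both barriers are in electronic energy in the gas phase. Next in line, from B3LYP-D3(BJ)/def2-SVP to B3LYP-D3(BJ)/6-31G(d)//B3LYP-D3(BJ)/def2-SVP the barrier, counted from the separated molecules, moves by 0.1 kcal/mol: the two values count as about the same; both barriers are in electronic energy in the gas phase. The remaining comparison runs the same way: from B3LYP-D3(BJ)/def2-SVP to PBE0-D3(BJ)/def2-SVP//B3LYP-D3(BJ)/def2-SVP the barrier, counted from the separated molecules, moves by 0.9 kcal/mol: the two values count as about the same; both barriers are in electronic energy in the gas phase.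

The surroundings can change too, from empty space to a solvent. For the first solvent, at B3LYP-D3(BJ)/def2-SVP, in electronic energy, a conductor-like polarizable continuum model of acetonitrile in place of the gas phase raises the barrier, counted from the separated molecules, by 4.2 kcal/mol, and at B3LYP-D3(BJ)/def2-SVP, in electronic energy, the SMD (solvation model based on density) continuum model of acetonitrile in place of the gas phase raises the barrier, counted from the separated molecules, by 3.7 kcal/mol. For the second solvent, at B3LYP-D3(BJ)/def2-SVP, in electronic energy, a conductor-like polarizable continuum model of toluene in place of the gas phase raises the barrier, counted from the separated molecules, by 2.2 kcal/mol, and at B3LYP-D3(BJ)/def2-SVP, in electronic energy, the SMD (solvation model based on density) continuum model of toluene in place of the gas phase raises the barrier, counted from the separated molecules, by 2.6 kcal/mol.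

That leaves the ring itself, where the step leads. The step ends with a -27.3 kcal/mol reaction energy in electronic energy between the minima at the two ends of the path at ωB97M-V/def2-TZVP//B3LYP-D3(BJ)/def2-SVP in the gas phase. The path also gives a -21.4 kcal/mol reaction energy in electronic energy between the minima at the two ends of the path at B3LYP-D3(BJ)/def2-SVP in the gas phase. The calculation adds a -35.7 kcal/mol reaction energy in electronic energy between the separate, relaxed molecules of the two sides at ωB97M-V/def2-TZVP//B3LYP-D3(BJ)/def2-SVP in the gas phase. The blind forecast of -31.0 kcal/mol for the reaction energy in electronic energy between the separate, relaxed molecules of the two sides at ωB97M-V/def2-TZVP//B3LYP-D3(BJ)/def2-SVP in the gas phase proved 4.7 kcal/mol too high.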